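Student: In `CC(C)(C)[C:3]1=[CH:6][CH2:9][CH2:7]1>>CC(C)(C)[C:3]([CH:6]=[CH2:9])=[CH2:7]`, which bonds have to be made and broken, and how high is the barrier?

Tutor: C9-C7 breaks, and it is the only bond in the drawing that does. No pair of atoms that stood apart in the reactant ends up joined, so no bond is made from scratch. What changes at the other three bonds is their order: C9-C6 rises to a double bond, C3-C7 rises to a double bond, and C6-C3 drops to a single bond.

Now read the reactant slowly. It is a cyclobutene, a four-membered ring with one double bond in it. Walk round the ring: C3 carries the tert-butyl group and is double-bonded to C6, C6 bears one hydrogen and is joined to the methylene carbon C9, C9 is joined to the methylene carbon C7, and C7 is bonded to C3. The double bond of the ring therefore lies opposite C9-C7, the single bond between the two methylene carbons.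

Then read the product. With C9-C7 broken, the ring is gone: the four carbons form an open chain, C7, C3, C6, C9 in that order, with a double bond at each end and a single bond in the middle. This is a butadiene with the tert-butyl group on C3, an inner carbon of the chain. C7 and C9 are now terminal methylene groups, each with one carbon neighbour where it had two. No hydrogen moves: C6 keeps its one hydrogen, C7 and C9 keep two each, and C3 has none on either side of the arrow. The tert-butyl group stays on C3, and none of its bonds changes. The drawing has one double bond on the left of the arrow and two on the right. One molecule goes in and one isomer comes out, so the whole event is a reorganisation of the four ring carbons.

What remains is the height of the barrier for that reorganisation.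

Energies are electronic, at B3LYP-D3(BJ)/def2-SVP; the barrier is counted from the minimum at the reactant end of the path; each number in a solvent rests on single points at the gas-phase geometries and is set against the gas phase; 0.5 kcal/mol or less counts as about the same.

The calculation finds a barrier of 36.9 kcal/mol in the gas phase for this ring opening.

For acetonitrile, the conductor-like model lowers the barrier by 0.2 kcal/mol; SMD raises it by 0.7 kcal/mol: the first counts as about the same as in the gas phase.

For toluene, the conductor-like model lowers the barrier by 0.1 kcal/mol; SMD raises it by 0.9 kcal/mol: the first counts as about the same as in the gas phase.

In the conductor-like model the barrier comes out about the same in acetonitrile and in toluene: 0.1 kcal/mol apart.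

By charge is meant the IAO charge.

The labelled atoms are the carbons C3, C6, C9 and C7, and the bonds that change at them are C9-C7, which breaks, C9-C6 and C3-C7, which each rise to a double bond, and C6-C3, which drops to a single bond.

The labelled atoms bear about as much charge, whatever its sign, at the transition state as at the reactant end of the path.

Take 100 steps computed alike whose labelled atoms bear about as much charge, signs aside, at the transition state: acetonitrile in the conductor-like model lowers the barrier in 51 of them, leaves it about the same in 33 and raises it in 16; this step is among the 33 with about the same barrier; in SMD acetonitrile raises this step's barrier.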